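Start with the bonds that have to change in this reaction: `CO[B:4](OC)[CH2:9]/[CH:1]=[CH:3]/c1cccc(Cl)c1>>CO[B:4](OC)[C@@H:3](c1cccc(Cl)c1)[CH:1]=[CH2:9]`. B4-C3 has to be made and B4-C9 has to be broken. Look along the carbon chain as well: C9-C1 rises to a double bond, and C1-C3 drops to a single bond. Boron keeps its two methoxy groups throughout, and the chlorophenyl ring stays on C3. What travels, then? The boron travels, from the methylene end C9 to the ring-bearing carbon C3, and C9 ends up as the terminal methylene of a new vinyl group. As drawn, from left to right, this step is a 1,3-borotropic shift of an allylboron compound.

Now, what do you want to know about this step? How high is its barrier? And is that one number, or several? One and the same saddle point can be quoted as several numbers, all correct. You have to say which one you mean. Let us fix the terms: unless something else is named, an energy here is an electronic energy at ωB97M-V/def2-TZVP on geometries from B3LYP-D3(BJ)/def2-SVP in the gas phase, and a barrier is counted from the reactant at its lowest located minimum.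

How high, then? The step has a 42.1 kcal/mol barrier in electronic energy above the reactant at its lowest located minimum at ωB97M-V/def2-TZVP//B3LYP-D3(BJ)/def2-SVP in the gas phase.

Now change only the method used for the energy. What do you get? With the saddle point and the minima on both sides kept as optimised at B3LYP-D3(BJ)/def2-SVP, the barrier in electronic energy above the reactant at its lowest located minimum in the gas phase comes to 43.4 kcal/mol at B3LYP-D3(BJ)/def2-SVP, 45.3 kcal/mol at B3LYP-D3(BJ)/def2-TZVP, 42.8 kcal/mol at ωB97X-D/def2-TZVP and 42.1 kcal/mol at ωB97M-V/def2-TZVP.

Two of those values can be set against the level that produced the geometries. For the first, in electronic energy in the gas phase, the change from B3LYP-D3(BJ)/def2-SVP to B3LYP-D3(BJ)/def2-TZVP//B3LYP-D3(BJ)/def2-SVP raises the barrier, counted from the reactant at its lowest located minimum, by 1.9 kcal/mol. For the second, in electronic energy in the gas phase, the change from B3LYP-D3(BJ)/def2-SVP to ωB97X-D/def2-TZVP//B3LYP-D3(BJ)/def2-SVP moves the barrier, counted from the reactant at its lowest located minimum, by 0.6 kcal/mol, which counts as about the same.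

What about a solvent? The calculation has four continuum treatments, two for each of two solvents. Begin with one solvent: going from the gas phase to a conductor-like polarizable continuum model of acetonitrile at B3LYP-D3(BJ)/def2-SVP, in electronic energy, lowers the barrier, counted from the reactant at its lowest located minimum, by 1.3 kcal/mol. With its second model, going from the gas phase to the SMD (solvation model based on density) continuum model of acetonitrile at B3LYP-D3(BJ)/def2-SVP, in electronic energy, moves the barrier, counted from the reactant at its lowest located minimum, by 0.7 kcal/mol, which counts as about the same. Then comes the other solvent: going from the gas phase to a conductor-like polarizable continuum model of toluene at B3LYP-D3(BJ)/def2-SVP, in electronic energy, moves the barrier, counted from the reactant at its lowest located minimum, by 0.7 kcal/mol, which counts as about the same. With its second model, going from the gas phase to the SMD (solvation model based on density) continuum model of toluene at B3LYP-D3(BJ)/def2-SVP, in electronic energy, moves the barrier, counted from the reactant at its lowest located minimum, by 0.4 kcal/mol, which counts as about the same.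

Where does the step lead, once B4 sits on C3? The step has a reaction energy in electronic energy between the minima at the two ends of the path at B3LYP-D3(BJ)/def2-SVP in the gas phase that comes to 5.0 kcal/mol. It also has a reaction energy in electronic energy between the minima at the two ends of the path at ωB97M-V/def2-TZVP//B3LYP-D3(BJ)/def2-SVP in the gas phase that comes to 3.5 kcal/mol.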